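`C[N:6](N)[C:8](=O)[CH2:2][C:7]#N`

Let us put the bonds on the board. N6-C7 forms. C2-C7 breaks, and N6-C8 breaks as well. C2-C8, drawn single in `C[N:6](N)[C:8](=O)[CH2:2][C:7]#N`, rises to a double bond in the ketene `O=[C:8]=[CH2:2]`. The other fragment is `C[N:6](N)[C:7]#N`, in which the cyano group now hangs on N6.

We read the connectivity off the drawing. N6 carries a methyl group and an amino group, and it is joined to the carbonyl carbon C8. C8 is joined to the methylene carbon C2, and C2 bears the cyano carbon C7. So the chain runs N6, C8, C2, C7, and the new bond joins its two ends. At the saddle point the reacting atoms form a ring of four atoms. The cyano group passes from carbon to nitrogen, and the two carbons between them leave with the oxygen as a molecule of their own.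

Two bonds break and one forms, and one molecule turns into two. How high does such a saddle point lie above the starting hydrazide? And what does the separation into two fragments cost? Before any number, we fix our convention: barriers are counted from the minimum at the reactant end of the path; unless something else is named they are given in electronic energy, in the gas phase, at B3LYP-D3(BJ)/def2-SVP.

For the geometry's own level the optimised structures yield a barrier in electronic energy above the minimum at the reactant end of the path at B3LYP-D3(BJ)/def2-SVP in the gas phase that comes to 80.5 kcal/mol. Between the ends of the path we have a reaction energy of 39.2 kcal/mol in electronic energy between the minima at the two ends of the path at B3LYP-D3(BJ)/def2-SVP in the gas phase.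

Now we keep these geometries, saddle point and both minima, and ask what other levels make of them. We start with the closest relative by name. The single points give a barrier in electronic energy above the minimum at the reactant end of the path at B3LYP/def2-SVP//B3LYP-D3(BJ)/def2-SVP in the gas phase that comes to 81.8 kcal/mol. Put as a shift, set against B3LYP-D3(BJ)/def2-SVP, B3LYP/def2-SVP//B3LYP-D3(BJ)/def2-SVP raises the barrier, counted from the minimum at the reactant end of the path, by 1.3 kcal/mol, both in electronic energy in the gas phase. For the two ends, we find a reaction energy of 37.1 kcal/mol in electronic energy between the minima at the two ends of the path at B3LYP/def2-SVP//B3LYP-D3(BJ)/def2-SVP in the gas phase.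

Next we change both functional and basis set. Here the calculation has a barrier in electronic energy above the minimum at the reactant end of the path at M06-2X/def2-TZVP//B3LYP-D3(BJ)/def2-SVP in the gas phase that comes to 82.6 kcal/mol. In terms of the difference, set against B3LYP-D3(BJ)/def2-SVP, M06-2X/def2-TZVP//B3LYP-D3(BJ)/def2-SVP raises the barrier, counted from the minimum at the reactant end of the path, by 2.1 kcal/mol, both in electronic energy in the gas phase. The reaction energy we write beside it is a reaction energy of 40.0 kcal/mol in electronic energy between the minima at the two ends of the path at M06-2X/def2-TZVP//B3LYP-D3(BJ)/def2-SVP in the gas phase.

One level remains on our list, with the same basis set as the one just used. For it we write down a barrier in electronic energy above the minimum at the reactant end of the path at ωB97M-V/def2-TZVP//B3LYP-D3(BJ)/def2-SVP in the gas phase that comes to 82.2 kcal/mol. Against our starting point, set against B3LYP-D3(BJ)/def2-SVP, ωB97M-V/def2-TZVP//B3LYP-D3(BJ)/def2-SVP raises the barrier, counted from the minimum at the reactant end of the path, by 1.7 kcal/mol, both in electronic energy in the gas phase. In the final column of the board stands a reaction energy of 40.2 kcal/mol in electronic energy between the minima at the two ends of the path at ωB97M-V/def2-TZVP//B3LYP-D3(BJ)/def2-SVP in the gas phase.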